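`C[C:2](=O)[O:7]/[CH:8]=[C:1](/CC#N)[C:4](C)=[O:6]`

If I swap the cyanomethyl group on C1 for a phenoxy group, what happens to the barrier of this acetyl shift?

Let's start with what the drawing tells us. The cyanomethyl member is `C[C:2](=O)[O:7]/[CH:8]=[C:1](/CC#N)[C:4](C)=[O:6]>>C[C:2](=O)[O:6]/[C:4](C)=[C:1](/CC#N)[CH:8]=[O:7]`. The phenoxy member starts from `C[C:2](=O)[O:7]/[CH:8]=[C:1](/Oc1ccccc1)[C:4](C)=[O:6]`, with the phenoxy group in that same place on C1. In both, the acetyl carbon C2 sits on O7, and O7 is joined to C8. C8 is double-bonded to C1, and C1 also carries the ketone carbon C4, whose oxygen is O6. In the step, O6-C2 forms and O7-C2 breaks. The drawn double bonds shift as well: C4-C1 rises to a double bond, C1-C8 drops to a single bond, C8-O7 rises to a double bond and O6-C4 drops to a single bond. The group that varies therefore stands on an atom outside the bonds that form and break, and C1 sits two bonds from O6 and two bonds from O7.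

From the structures, the forecaster pictured the transition state as an acetyl cation bridging a delocalized dicarbonyl anion. It reasoned that negative charge would collect on O6, O7 and C1. The forecaster expected the cyanomethyl group to stabilise that arrangement by withdrawing electron density through the sigma framework. It reasoned that the phenoxy group would push its lone pair against that charge and would also stabilise the reactant. The forecaster concluded that the cyanomethyl member would have the lower barrier, and it expected the distance of C1 from the changing bonds to limit the gap.

Energies are given in electronic energy at ωB97M-V/def2-TZVP//B3LYP-D3(BJ)/def2-SVP in the gas phase, unless something else is named, and a barrier is counted from the reactant at its lowest located minimum. Take the direction of the effect: the blind forecast that the cyanomethyl member would have the lower barrier does not hold: the barrier in electronic energy above the reactant at its lowest located minimum at ωB97M-V/def2-TZVP//B3LYP-D3(BJ)/def2-SVP in the gas phase for the cyanomethyl member, 20.0 kcal/mol, is higher than that for the phenoxy member, 17.2 kcal/mol. As to the size of the gap, the blind forecast of 1.5 kcal/mol for the gap by which the cyanomethyl member would lie below the other, both barriers taken in electronic energy above the reactant at its lowest located minimum at ωB97M-V/def2-TZVP//B3LYP-D3(BJ)/def2-SVP in the gas phase, came out 4.3 kcal/mol too large. With the phenoxy group on C1 in place of the cyanomethyl group, the barrier in electronic energy above the reactant at its lowest located minimum at ωB97M-V/def2-TZVP//B3LYP-D3(BJ)/def2-SVP in the gas phase of the phenoxy member lies 2.8 kcal/mol below that of the cyanomethyl member.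

Now the transition states, and the carbon that moves between the two oxygens, C2. O6-C2 at the transition state of the cyanomethyl member, 1.76 Å, and O7-C2, 1.78 Å, are about the same. O6-C2 at the transition state of the phenoxy member, 1.75 Å, and O7-C2, 1.77 Å, are about the same. Bond orders are Wiberg bond orders in the IAO basis, at B3LYP-D3(BJ)/def2-SVP. Setting the two structures side by side, the two members are about the same in the O6-C2 distance, the O7-C2 distance, the share of its change in bond order that O6-C2 has made and the share of its change in bond order that O7-C2 has made, all at the transition state. The transition state is central in both members.

For the end of the step, the reaction energy in electronic energy between the separate, relaxed molecules of the two sides at ωB97M-V/def2-TZVP//B3LYP-D3(BJ)/def2-SVP in the gas phase for the phenoxy member, 0.4 kcal/mol, is lower than that for the cyanomethyl member, 3.8 kcal/mol. Finally, return to the barriers: the barrier in electronic energy above the reactant at its lowest located minimum at B3LYP-D3(BJ)/def2-SVP in the gas phase for the cyanomethyl member, 18.0 kcal/mol, is higher than that for the phenoxy member, 14.6 kcal/mol.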